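Student: How do I work out what happens when an enol meets cyanic acid, and how high the barrier is?

Here is the problem as it is set. Take the reaction `O[CH:1]=[CH2:4].O[C:6]#[N:9]>>O[C:6]1=[N:9][CH:1](O)[CH2:4]1`, in which the two reactants `C=CO` and `N#CO` give the one product `OC1=NC(O)C1`. What is the barrier, and what is the reaction energy? On the convention: barriers are counted from the separate reactants, each as the data set optimised it on its own; unless something else is named they are given in electronic energy, in the gas phase, at B3LYP-D3/TZVP. The energies are the RGD1 data set's own, at B3LYP-D3/TZVP; the set assigned the saddle point to this reaction with a trained classifier and reports no path followed from it at a DFT level; bond orders and charges are ours, at B3LYP-D3(BJ)/def2-SVP on the data set's geometries.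

Begin with the drawn structures. The enol has a carbon-carbon double bond between C1, which bears the hydroxyl group, and the methylene carbon C4. Cyanic acid has a triple bond between C6, which bears its own hydroxyl group, and N9. In the product these four atoms make up a ring of four. Two bonds are new: C4-C6 forms and C1-N9 forms. C1-C4 drops to a single bond, and C6-N9 drops to a double bond. The transition state is therefore a ring of four reacting atoms, and the questions are how far each new bond has come there and what the climb costs.

Before any number, consider what one would expect from the structures alone. The forecaster reasoned that the hydroxyl group on C1 donates into the double bond and makes C4 the nucleophilic end. It reasoned that C6 is the electrophilic end of cyanic acid, damped somewhat by its own hydroxyl group. The forecaster concluded that C4-C6 should be the shorter contact at the transition state, and that C1-N9 should be much longer. The forecaster thought that the positive character arising at C1 would be stabilised by its hydroxyl group. On the energy, the forecaster argued that closing four atoms onto a nitrile would be costly, since the nitrile would have to bend and both alkene carbons would have to pyramidalise before bonding pays back. It thought the polarisation between the partners would take something off the cost.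

Now the geometry. At the saddle point the calculation gives 1.60 Å for C4-C6 and 2.39 Å for C1-N9 at the transition state. On the carbon-carbon contact: the forecast of 1.95 Å for C4-C6 was 0.35 Å too long. On the carbon-nitrogen contact: the forecast of 2.35 Å for C1-N9 was 0.04 Å too short, which counts as a hit.

Distances alone do not say how much bonding is there, so turn to bond orders; the bond orders are of Wiberg's kind, in the IAO basis and the charges are IAO charges, at B3LYP-D3(BJ)/def2-SVP on the data set's geometries. The calculation gives C4-C6 with a bond order of 0.76 at the transition state and C1-N9 with a bond order of 0.21. As shares of the whole change: C4-C6 stands at 75% of its change in bond order, and C1-N9 stands at 21% of its change in bond order. The two bonds that are given up appear as C1-C4 with a bond order of 1.10 and C6-N9 with a bond order of 1.91. The charges show how the ring is polarised: the calculation gives C1 with a charge of 0.24 e and N9 with a charge of -0.56 e.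

Next the height of the climb. The calculation gives a barrier of 40.3 kcal/mol in electronic energy at B3LYP-D3/TZVP in the gas phase (above the separate reactants, each as the data set optimised it on its own). On this value: the blind forecast of 38.0 kcal/mol for the barrier in electronic energy at B3LYP-D3/TZVP in the gas phase (above the separate reactants, each as the data set optimised it on its own) was 2.3 kcal/mol too low.

Last, the two sides against each other. For the ring closure the calculation gives a reaction energy of -18.3 kcal/mol in electronic energy at B3LYP-D3/TZVP in the gas phase (between the molecules of the two sides, each as the data set optimised it on its own). For the way back, opening the ring, it gives a 58.6 kcal/mol reverse barrier in electronic energy at B3LYP-D3/TZVP in the gas phase (above the product as the data set optimised it on its own).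

The answer: a barrier of 40.3 kcal/mol in electronic energy at B3LYP-D3/TZVP in the gas phase (above the separate reactants, each as the data set optimised it on its own); a reaction energy of -18.3 kcal/mol in electronic energy at B3LYP-D3/TZVP in the gas phase (between the molecules of the two sides, each as the data set optimised it on its own).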